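What does this step join, and what changes at its reacting atoms? On the left of `[CH2:3]=[O+:7][O-:5].CC(=O)[C:9](C)=[CH2:8]>>CC(=O)[C@@:9]1(C)[CH2:3][O:7][O:5][CH2:8]1`, C3 is a methylene end double-bonded to O7, the middle atom of the dipole, which bears the formal positive charge, while the terminal O5 bears the formal negative charge; in the second molecule, C8 is a methylene end and C9 carries a methyl group and an acetyl group. As drawn, from left to right, this step is a 1,3-dipolar cycloaddition of a carbonyl oxide to an alkene. The first molecule is the carbonyl oxide, a chain of one carbon and two oxygens, and the second is a ketone whose acetyl carbon is bonded directly to the alkene. The product is a single neutral molecule, a five-membered ring of three carbons and two adjacent oxygens. The new bonds are C3-C9 and O5-C8. C3-O7 drops to a single bond, and C9-C8 drops to a single bond. C9 ends with four carbon neighbours: C3, C8, the methyl carbon and the acetyl carbon. Both levels are run on one set of geometries, from B3LYP-D3(BJ)/def2-SVP; by reaction energy is meant the difference between the separate, relaxed molecules of the two sides; the comparison is of electronic energies in the gas phase. This step's reaction energy reads -57.1 kcal/mol at B3LYP/def2-SVP and -62.8 kcal/mol at B3LYP-D3(BJ)/def2-SVP: the reaction energy shifts by -5.7 kcal/mol. Among the 241 steps counted for this class, shifts run from -6.5 kcal/mol to -4.5 kcal/mol in eight cases of ten, with a median of -5.2 kcal/mol; this step is among those counted and lies inside that span. With a further step of this class in hand, take 5.2 kcal/mol off the value at B3LYP/def2-SVP, and the result estimates that step's reaction energy at B3LYP-D3(BJ)/def2-SVP; 1.3 kcal/mol is the margin, that span's farthest reach from its median; such a margin covers the move from one level to the other and says nothing of the error left at the second. Worked on this step, -57.1 kcal/mol less 5.2 kcal/mol makes -62.3 kcal/mol; the value computed at B3LYP-D3(BJ)/def2-SVP is -62.8 kcal/mol; the two values lie 0.5 kcal/mol apart, inside the margin.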